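`C[O:2][CH2:8][N:1](N)C=O`

The atoms that do the work here form a ring of three at the transition state: C8, H8 and O2. In the starting material `C[O:2][CH2:8][N:1](N)C=O` the carbon C8 is a methylene group sitting between the methoxy oxygen O2 and the nitrogen N1, and N1 also carries an amino group and a formyl group. The products are methanol, `C[OH:2]`, and a fragment drawn with a negative carbon and a positive nitrogen, `[H]/[C-:8]=[N+:1](\N)C=O`. Written out in full the step is `C[O:2][CH2:8][N:1](N)C=O>>[H]/[C-:8]=[N+:1](\N)C=O.C[OH:2]`.

Reading the structures, C8-O2 breaks, C8-H8 breaks and O2-H8 forms. The hydrogen leaves the very carbon from which the methoxy group departs and ends up on that departing oxygen. C8 keeps one hydrogen and its link to N1, and that link is drawn as a double bond in the product.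

Several things are open. Where do the three atoms stand at the start of the stretch in which the bonds change, and what has been paid in energy by then? How high is the top, and where on the path does it lie? Which of the three bonds has come furthest at that point? And what does the molecule look like on the product side of the top?

Two conventions are needed for what comes next. For the energies, the level is B3LYP-D3(BJ)/def2-SVP in the gas phase and the energies are given in electronic energy, unless something else is named; a barrier is counted from the minimum at the reactant end of the path. For the bonds, by bond order is meant the Wiberg bond order in the IAO basis.

Start at the reactant end, with an eye on the gap between O2 and H8 and on the length of the carbon-oxygen bond: at 3% of the stretch of the path in which the bonds change the electronic energy at B3LYP-D3(BJ)/def2-SVP in the gas phase is 29.2 kcal/mol above the minimum at the reactant end of the path, with O2-H8 at 2.18 Å (bond order 0.00), C8-H8 at 1.09 Å (0.94), C8-O2 at 1.81 Å (0.76).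

The next thing to ask about is the top of the path. The calculation finds a 65.4 kcal/mol barrier in electronic energy above the minimum at the reactant end of the path at B3LYP-D3(BJ)/def2-SVP in the gas phase. A single-point energy on the same geometry gives a 69.5 kcal/mol barrier in electronic energy above the minimum at the reactant end of the path at ωB97M-V/def2-TZVP//B3LYP-D3(BJ)/def2-SVP in the gas phase. As for its place, the transition state comes at 55% of the stretch of the path in which the bonds change, and judged by how far the bond changes have come, the transition state is central.

How do the three bonds compare there? For the two bonds that involve the hydrogen, C8-H8 and O2-H8 are about equally far along at the transition state. For the carbon-oxygen bond, C8-O2 is further along than O2-H8 at the transition state, and at the transition state, C8-O2 is further along than C8-H8. Do these changes come in separate phases? In the computed profile, along the path the bonds change in one stage.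

What remains is the far side of the top. The points of interest are whether H8 now sits at a normal bonding distance from O2, and what is left of the two bonds to C8: at 74% of the stretch of the path in which the bonds change the electronic energy at B3LYP-D3(BJ)/def2-SVP in the gas phase is 60.5 kcal/mol above the minimum at the reactant end of the path, with O2-H8 at 1.00 Å (bond order 0.67), C8-H8 at 1.59 Å (0.22), C8-O2 at 2.23 Å (0.24).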